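One diene, one thioketone, and four paths leading away from the same starting pair. The diene is `F[C:6]([CH:4]=[CH2:5])=[CH2:8]`: fluorine is on C6, C8 is the methylene end joined to C6, and C5 is the methylene end joined to C4. The thioketone is `C[C:1](c1ncco1)=[S:9]`, with its double bond between C1 and S9 and with a methyl group and an oxazole ring on C1. Carbon C1 has to bond to one methylene end of the diene and S9 to the other, and a six-membered ring closes.

That leaves two ways of joining up. On the exo sulfur opposite inner substituent path and the endo sulfur opposite inner substituent path, the reaction is `F[C:6]([CH:4]=[CH2:5])=[CH2:8].C[C:1](c1ncco1)=[S:9]>>C[C@:1]1(c2ncco2)[CH2:8][C:6](F)=[CH:4][CH2:5][S:9]1`: C8-C1 and C5-S9 form, with sulfur joined to C5. On the exo sulfur near inner substituent path and the endo sulfur near inner substituent path, the reaction is `F[C:6]([CH:4]=[CH2:5])=[CH2:8].C[C:1](c1ncco1)=[S:9]>>C[C@@:1]1(c2ncco2)[CH2:5][CH:4]=[C:6](F)[CH2:8][S:9]1`: C5-C1 and C8-S9 form, with sulfur joined to C8. Within each pair the new bonds are the same two, and the paths go by the names exo and endo. In either product C1-S9 drops to a single bond, C6-C4 rises to a double bond, and C8-C6 and C4-C5 drop to single bonds.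

The questions for anyone planning this ring are plain. How high is the barrier on each of the four paths, counted from the same separated pair? Does the way of joining up, or the exo and endo name, separate them? And what do the transition states look like?

To describe bond progress, the bond orders are of Wiberg's kind, in the IAO basis, at B3LYP-D3(BJ)/def2-SVP. Start with the pair that puts sulfur on C5. The exo sulfur opposite inner substituent path has 2.40 Å for C8-C1 and 2.34 Å for C5-S9 at the transition state of the exo sulfur opposite inner substituent path, and on average the two forming bonds stand at 37% of their change in bond order. Energies enter here: here the level is ωB97M-V/def2-TZVP//B3LYP-D3(BJ)/def2-SVP in the gas phase, energies are told in electronic energy and a barrier is measured from the separated molecules, save where something else is named. For this path the calculation comes to an 11.5 kcal/mol barrier in electronic energy above the separated molecules at ωB97M-V/def2-TZVP//B3LYP-D3(BJ)/def2-SVP in the gas phase on the exo sulfur opposite inner substituent path.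

The endo partner makes C8-C1 and C5-S9 too. Its optimised structure has 2.29 Å for C8-C1 and 2.45 Å for C5-S9 at the transition state of the endo sulfur opposite inner substituent path, and on average the two forming bonds stand at 36% of their change in bond order. That path has an 11.5 kcal/mol barrier in electronic energy above the separated molecules at ωB97M-V/def2-TZVP//B3LYP-D3(BJ)/def2-SVP in the gas phase on the endo sulfur opposite inner substituent path.

Now the pair that puts sulfur on C8. The endo sulfur near inner substituent path has 2.38 Å for C5-C1 and 2.33 Å for C8-S9 at the transition state of the endo sulfur near inner substituent path, and on average the two forming bonds stand at 36% of their change in bond order. In the calculation it comes to a 12.3 kcal/mol barrier in electronic energy above the separated molecules at ωB97M-V/def2-TZVP//B3LYP-D3(BJ)/def2-SVP in the gas phase on the endo sulfur near inner substituent path. The exo partner has 2.48 Å for C5-C1 and 2.28 Å for C8-S9 at the transition state of the exo sulfur near inner substituent path, and on average the two forming bonds stand at 37% of their change in bond order. It shows a 12.9 kcal/mol barrier in electronic energy above the separated molecules at ωB97M-V/def2-TZVP//B3LYP-D3(BJ)/def2-SVP in the gas phase on the exo sulfur near inner substituent path.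

The rings themselves have an energy too. For the ring with sulfur on C5, the calculation has a reaction energy of -40.6 kcal/mol in electronic energy between the separate, relaxed molecules of the two sides at ωB97M-V/def2-TZVP//B3LYP-D3(BJ)/def2-SVP in the gas phase on the exo sulfur opposite inner substituent path. For the ring with sulfur on C8, it has a reaction energy of -39.6 kcal/mol in electronic energy between the separate, relaxed molecules of the two sides at ωB97M-V/def2-TZVP//B3LYP-D3(BJ)/def2-SVP in the gas phase on the endo sulfur near inner substituent path.

Now the four side by side. Within the pair that puts sulfur on C5, the barrier in electronic energy above the separated molecules at ωB97M-V/def2-TZVP//B3LYP-D3(BJ)/def2-SVP in the gas phase of the exo sulfur opposite inner substituent path and that of the endo sulfur opposite inner substituent path lie 0.0 kcal/mol apart, which counts as about the same. The endo sulfur opposite inner substituent path and the exo sulfur opposite inner substituent path lie too close to name a winner. Across the two ways of joining, the barrier in electronic energy above the separated molecules at ωB97M-V/def2-TZVP//B3LYP-D3(BJ)/def2-SVP in the gas phase on the exo sulfur opposite inner substituent path, 11.5 kcal/mol, is lower than that on the exo sulfur near inner substituent path, 12.9 kcal/mol. Likewise, the barrier in electronic energy above the separated molecules at ωB97M-V/def2-TZVP//B3LYP-D3(BJ)/def2-SVP in the gas phase on the endo sulfur opposite inner substituent path, 11.5 kcal/mol, is lower than that on the exo sulfur near inner substituent path, 12.9 kcal/mol. Between the two endo paths, the barrier in electronic energy above the separated molecules at ωB97M-V/def2-TZVP//B3LYP-D3(BJ)/def2-SVP in the gas phase on the endo sulfur near inner substituent path, 12.3 kcal/mol, and that on the endo sulfur opposite inner substituent path, 11.5 kcal/mol, are about the same. The series as a whole has a range of 1.4 kcal/mol between the lowest and the highest value of the barrier in electronic energy above the separated molecules at ωB97M-V/def2-TZVP//B3LYP-D3(BJ)/def2-SVP in the gas phase in the series.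

What of the transition states themselves? The transition state is early in all four paths. How evenly do the two new bonds form? In rising order of the synchronicity at the transition state: the exo sulfur near inner substituent path, 0.70; the endo sulfur near inner substituent path, 0.79, and the exo sulfur opposite inner substituent path, 0.79, about the same; the endo sulfur opposite inner substituent path, 0.94. Bond by bond, at the transition state of the endo sulfur opposite inner substituent path, C5-S9 and C8-C1 are about equally far along, and at the transition state of the exo sulfur near inner substituent path, C5-C1 is less advanced than C8-S9.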